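Which bonds have to be made and broken in `c1ccc([Se:8]c2ccccn2)nc1.C[C:2](=[O:9])[O:1][OH:7]>>c1ccc([Se:8](c2ccccn2)=[O:7])nc1.C[C:2]([OH:9])=[O:1]`, named by their atom labels?

As drawn, from left to right, this step is an oxidation of a selenide to the selenoxide by a peracid.

Se8-O7 and H7-O9 are the new bonds, and O7-H7 and O7-O1 are the two that break. The left side holds two neutral molecules. The selenide consists of two pyridine rings linked by one selenium atom. Each of these rings has six atoms, one of them nitrogen. Se8 has two bonds, one to each ring, and in each ring its partner is the carbon next to the ring nitrogen. The peracid is peracetic acid. Its C2 carries a methyl group, a double bond to O9 and a single bond to O1. O1 is bonded to O7, which makes O1 and O7 the two atoms of the peroxide link, and O7 carries H7. The right side also holds two neutral molecules. In the selenoxide, Se8 bears the two pyridine rings and a double bond to O7, and O7 has no hydrogen. O7 passes from O1 to Se8, and H7 passes from O7 to O9. The second product is acetic acid, in which C2 carries the methyl group and two oxygens, O1 and O9. O1-C2 rises to a double bond. C2-O9 drops to a single bond, and O9 is the hydroxyl oxygen of the acid.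

The comparison is of electronic energies in the gas phase; by reaction energy is meant the difference between the separate, relaxed molecules of the two sides; both levels are run on one set of geometries, from B3LYP-D3(BJ)/def2-SVP.

From B3LYP-D3(BJ)/def2-SVP to B3LYP-D3(BJ)/def2-TZVP this step's reaction energy goes from -24.3 kcal/mol to -31.0 kcal/mol, a shift of -6.7 kcal/mol.

Within the class, over 36 counted steps, the shift has its median at -7.0 kcal/mol; -7.6 kcal/mol to -5.9 kcal/mol holds eight of ten; this step is among those counted and lies inside that span.

With a further step of this class in hand, take 7.0 kcal/mol off the value at B3LYP-D3(BJ)/def2-SVP, and the result estimates that step's reaction energy at B3LYP-D3(BJ)/def2-TZVP, with a margin of 1.1 kcal/mol, that span's farthest reach from its median; it is the shift's spread that the margin measures: how near either level comes to the true value is another matter.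

This step by the rule: -24.3 kcal/mol less 7.0 kcal/mol comes to -31.3 kcal/mol, where B3LYP-D3(BJ)/def2-TZVP gives -31.0 kcal/mol; the difference, 0.3 kcal/mol, is inside the margin.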